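Which groups sit at the reacting atoms? In `CC(=O)/[CH:5]=[N+:2](/C)[O-:7].CO[C:1]#[CH:6]>>CO[C:1]1=[CH:6][C@@H:5](C(C)=O)[N:2](C)[O:7]1` C5 bears an acetyl group and one hydrogen, N2 bears a methyl group and the formal positive charge, and O7 bears the formal negative charge. On the other molecule C1 bears a methoxy group and C6 one hydrogen.

What changes? As drawn, from left to right, this step is a 1,3-dipolar cycloaddition of a nitrone to an alkyne. C5-C6 forms, O7-C1 forms, and C5-N2 drops to a single bond. The product holds a ring of five atoms: C1, C6, C5, N2 and O7.

How high should the barrier be? The forecaster reasoned that the acetyl group on C5 pulled electron density out of the dipole. It reasoned that the methoxy group on C1 pushed density into the alkyne. This pairing should leave a small gap between the frontier orbitals and should lower the barrier relative to an unactivated nitrone and alkyne. The forecaster expected the s-trans path to keep the acetyl carbonyl conjugated with the dipole.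

How far downhill should the step run? The forecaster reasoned that trading a triple bond and a carbon-nitrogen double bond for two new single bonds and a ring double bond would release energy. It expected the oxygen-nitrogen single bond kept in the product to give some of that back. It expected the lost stabilisation of the nitrone and of the alkyne to count against the step.

How high is the saddle point in the calculation? The level is ωB97M-V/def2-TZVP//B3LYP-D3(BJ)/def2-SVP in the gas phase, the energies are given in electronic energy and a barrier is counted from the separated molecules, unless something else is named. The calculation gives a 9.9 kcal/mol barrier above the separated molecules, in electronic energy at ωB97M-V/def2-TZVP//B3LYP-D3(BJ)/def2-SVP in the gas phase. The blind forecast of 13.0 kcal/mol for the barrier in electronic energy above the separated molecules at ωB97M-V/def2-TZVP//B3LYP-D3(BJ)/def2-SVP in the gas phase lies 3.1 kcal/mol over the calculated value.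

What does the kind of energy do to that figure? With zero-point energy the saddle point shows a 10.7 kcal/mol barrier above the separated molecules, in electronic energy with zero-point energy at ωB97M-V/def2-TZVP//B3LYP-D3(BJ)/def2-SVP in the gas phase. Enthalpy brings a 10.2 kcal/mol barrier above the separated molecules, in enthalpy at ωB97M-V/def2-TZVP//B3LYP-D3(BJ)/def2-SVP in the gas phase. Free energy brings a 23.3 kcal/mol barrier above the separated molecules, in free energy (harmonic, 1 atm) at ωB97M-V/def2-TZVP//B3LYP-D3(BJ)/def2-SVP in the gas phase. The treatment of low modes after Grimme gives each vibration an entropy between that of a harmonic oscillator and that of a free rotor, closer to the rotor the softer the vibration, while zero-point energy and enthalpy stay harmonic. Under that treatment the saddle point shows a 23.6 kcal/mol barrier above the separated molecules, in free energy (low modes after Grimme, 1 atm) at ωB97M-V/def2-TZVP//B3LYP-D3(BJ)/def2-SVP in the gas phase. The other standard state brings a 21.4 kcal/mol barrier above the separated molecules, in free energy (harmonic, 1 M) at ωB97M-V/def2-TZVP//B3LYP-D3(BJ)/def2-SVP in the gas phase. With the low modes after Grimme, that standard state brings a 21.7 kcal/mol barrier above the separated molecules, in free energy (low modes after Grimme, 1 M) at ωB97M-V/def2-TZVP//B3LYP-D3(BJ)/def2-SVP in the gas phase.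

Does the count depend on its zero? The complex of the two partners is a second starting point. From it the saddle point shows a 16.0 kcal/mol barrier above the complex of the two partners, in electronic energy at ωB97M-V/def2-TZVP//B3LYP-D3(BJ)/def2-SVP in the gas phase. In free energy the same saddle point shows an 18.9 kcal/mol barrier above the complex of the two partners, in free energy (harmonic, 1 atm) at ωB97M-V/def2-TZVP//B3LYP-D3(BJ)/def2-SVP in the gas phase.

Where does the step lead? The path closes with a -53.8 kcal/mol reaction energy between the minima at the two ends of the path, in electronic energy at ωB97M-V/def2-TZVP//B3LYP-D3(BJ)/def2-SVP in the gas phase. A second calculation gives a -47.3 kcal/mol reaction energy between the minima at the two ends of the path, in electronic energy at B3LYP-D3(BJ)/def2-SVP in the gas phase. The two sides show a -62.0 kcal/mol reaction energy between the separate, relaxed molecules of the two sides, in electronic energy at ωB97M-V/def2-TZVP//B3LYP-D3(BJ)/def2-SVP in the gas phase. The blind forecast of -42.0 kcal/mol for the reaction energy in electronic energy between the separate, relaxed molecules of the two sides at ωB97M-V/def2-TZVP//B3LYP-D3(BJ)/def2-SVP in the gas phase lies 20.0 kcal/mol over the calculated value.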